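Question: how high is the barrier of the step `C[Si](C)(C)C[CH2:3][C:5]Cl>>C[Si](C)(C)C/[CH:3]=[CH:5]/Cl`, and where does that step stand among the steps of its class?

Chlorine sits on C5, and C3, the neighbour of C5, carries a methylene group that bears a trimethylsilyl group. The step drawn here, read from left to right, is a 1,2-shift of hydrogen in a singlet carbene.

The reactant is `C[Si](C)(C)C[CH2:3][C:5]Cl`, an open chain with no ring and no formal charge. Its backbone runs from silicon through the unlabelled methylene carbon to C3 and ends at C5. Silicon carries three methyl groups and that methylene carbon, which gives it four carbon neighbours. C3 is a methylene carbon too: it bears H3, a second hydrogen, the silylmethyl carbon and C5. C5 is the carbene carbon. As drawn, it has just two neighbours, C3 and the chlorine, and it bears no hydrogen.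

The hydrogen that moves is H3, and it passes from C3 to the neighbouring C5. The chlorine stays on C5, while the silylmethyl group and the second hydrogen stay on C3. H3-C5 forms, H3-C3 breaks, and C3-C5 rises to a double bond. The carbon-chlorine bond and the bonds around silicon are drawn alike on both sides.

The product is `C[Si](C)(C)C/[CH:3]=[CH:5]/Cl`. New in it are the C3-C5 double bond and the former H3 on C5: C3 now bears one hydrogen, and C5 bears the former H3 and the chlorine, with the chlorine and the silylmethyl group drawn trans across the double bond.

On geometries from B3LYP-D3(BJ)/def2-SVP throughout: electronic energies in the gas phase, with barriers from the reactant at its lowest located minimum. From B3LYP-D3(BJ)/def2-SVP to B3LYP-D3(BJ)/def2-TZVP this step's barrier goes from 7.5 kcal/mol to 7.3 kcal/mol: by -0.2 kcal/mol. That move has a median of +1.0 kcal/mol in its class (117 steps computed alike) and runs from +0.3 kcal/mol to +1.8 kcal/mol in eight of ten: this step lies under the lower end of that span. The barrier at B3LYP-D3(BJ)/def2-SVP with the class's median added came within 0.8 kcal/mol of the barrier at B3LYP-D3(BJ)/def2-TZVP in eight of ten or more of these steps: allow for as much on a next step of the class. For this step the sum did not come within the allowance: 8.5 kcal/mol, 1.2 kcal/mol from its barrier at B3LYP-D3(BJ)/def2-TZVP; without the median added the miss is 0.2 kcal/mol; this step is itself among the 117 steps counted.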